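`C[B:5](C)[CH2:7][C:6](C(F)(F)F)=[O:4]`

B5-O4 has to be made and B5-C7 has to be broken in `C[B:5](C)[CH2:7][C:6](C(F)(F)F)=[O:4]>>C[B:5](C)[O:4][C:6](C(F)(F)F)=[CH2:7]`. As drawn, from left to right, this step is a 1,3-shift of boron from carbon to oxygen in an alpha-boryl ketone. The reactant is a ketone with boron on the carbon beside the carbonyl group. C6 is the carbonyl carbon, and it has three neighbours: O4 through the double bond, the carbon of a trifluoromethyl group, and the methylene carbon C7. C7 bears two hydrogens and joins C6 to boron. B5 has three neighbours, all of them carbon: C7 and the two methyl groups. O4 is bonded to C6 alone. As drawn, the four reacting atoms form an open chain that runs O4, C6, C7, B5, with oxygen and boron at its two ends and no bond between those ends. No atom in either structure carries a formal charge.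

Four bonds change, all of them within that chain. B5-O4 forms. B5-C7 breaks. C7-C6 rises to a double bond. C6-O4 drops to a single bond. The two methyl groups remain on boron, the trifluoromethyl group remains on C6, and the two hydrogens remain on C7, so no bond to hydrogen, fluorine or a methyl carbon is on the list of changes.

What is new in the product is the bond from oxygen to boron and the carbon-carbon double bond. B5 now bears O4 and the two methyl groups, and O4 bears B5 and C6. C6 bears O4, the trifluoromethyl group and the double bond to C7, and C7 is a methylene end. B3LYP-D3(BJ)/def2-SVP, gas phase, for energies, geometries and harmonic frequencies alike; in this class one molecule passes through the saddle point, and both barriers count from the reactant at its lowest located minimum. Zero-point energy is what a molecule's vibrations keep at absolute zero; a barrier takes in its change from starting point to saddle point. The barrier goes from 16.6 kcal/mol in electronic energy to 16.5 kcal/mol with zero-point energy: by -0.1 kcal/mol. 59 reactions of the class are counted: their median correction is -0.8 kcal/mol, and four of five run from -2.0 kcal/mol to -0.1 kcal/mol. For a further reaction of the class: its electronic barrier less 0.8 kcal/mol, margin 1.2 kcal/mol: enough in at least four of five counted reactions. What the median correction gives here, 15.8 kcal/mol, misses the computed 16.5 kcal/mol by 0.7 kcal/mol: inside the margin.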